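Note to self, reading the left side group by group, `CC[C@@:5]1(c2cccc(Cl)c2)[CH2:8][C:9](=O)[O:2]1`: C5 bears an ethyl group and a meta-chlorophenyl ring, and it is a quaternary stereocentre, its other two bonds going to O2 and C8. Next to it, C8 is a plain methylene with two hydrogens. C9 is the carbonyl carbon of the lactone and holds an unlabelled carbonyl oxygen, and O2 is the ester oxygen linking C9 back to C5. The whole step as drawn: `CC[C@@:5]1(c2cccc(Cl)c2)[CH2:8][C:9](=O)[O:2]1>>CC[C:5](c1cccc(Cl)c1)=[CH2:8].O=[C:9]=[O:2]`. The step drawn here, read from left to right, is a loss of carbon dioxide from a beta-lactone ([2+2] cycloreversion to an alkene).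

Now the bookkeeping. The lactone ring has four atoms: C5, C8, C9 and O2. Every labelled atom of the step belongs to that ring, and all four ring bonds change. Two of them break, on opposite edges of the ring: C8-C9 breaks, and C5-O2 breaks. The other two stay as connections: C8-C5 rises to a double bond, and O2-C9 rises to a double bond. No bond forms between atoms that are apart on the left. The ethyl group, the chlorine and the aromatic ring are drawn the same on both sides, and the carbonyl oxygen stays on C9.

The right side is two molecules. One is `[CH2:8]=[C:5](CC)c1cccc(Cl)c1`, a terminal alkene in which C5 bears the ethyl group, the aryl ring and a double bond to the methylene C8, with no stereocentre there any more. The other is `O=[C:9]=[O:2]`, carbon dioxide, in which C9 bears two double-bonded oxygens, O2 being one of them.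

Geometries from B3LYP-D3(BJ)/def2-SVP; on them electronic energies in the gas phase, barriers from the reactant at its lowest located minimum. -0.5 kcal/mol: by so much this step's barrier moves from M06-2X/def2-TZVP, 39.6 kcal/mol, to ωB97M-V/def2-TZVP, 39.1 kcal/mol. For that change the class's median is -0.6 kcal/mol over 167 steps computed alike; eight of ten lie between -1.2 kcal/mol and 0.0 kcal/mol; this step lies inside that span. In eight of ten or more of these steps the class's median, added to the barrier at M06-2X/def2-TZVP, gave the barrier at ωB97M-V/def2-TZVP to within 0.6 kcal/mol: on a next step of the class computed alike allow for that much. For this step too the sum came within the allowance: 39.0 kcal/mol, 0.1 kcal/mol from its barrier at ωB97M-V/def2-TZVP; taken as it is, the barrier at M06-2X/def2-TZVP misses that at ωB97M-V/def2-TZVP by 0.5 kcal/mol; this step is one of the 167 steps counted.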